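What do people actually mean by "the barrier" of this step, when several numbers can be quoted for one saddle point?

Look at the bonds in the reaction as drawn: `N#C[C:7](=[CH2:1])[CH-:5][N+:6]#[C:3]c1cccc(Cl)c1>>N#C[C:7]1=[CH:5][N:6]=[C:3](c2cccc(Cl)c2)[CH2:1]1`. Only one new bond appears: C3-C1 forms, joining the methylene end at C1 to the carbon C3, which carries the chlorinated benzene ring. Nothing is drawn as breaking outright, yet the bonds around the new link are redrawn. C7-C1 drops to a single bond, C5-C7 rises to a double bond, and C3-N6 goes from triple to double. The cyano group stays on C7 throughout.

Now the charges. The reactant `[CH2:1]=[C:7](C#N)[CH-:5][N+:6]#[C:3]c1cccc(Cl)c1` has a formal negative charge on C5 and a formal positive charge on N6, and the product `N#CC1=CN=C(c2cccc(Cl)c2)C1` carries neither. That product holds a five-membered ring.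

The step drawn here, read from left to right, is a 1,5-electrocyclisation of a C-vinyl nitrile ylide.

So three questions are open. How high is the saddle point between these two structures? From what starting point is that height counted? And how far does the number move when the same geometries are taken to another level?

Every quoted barrier carries such a choice with it, so let us fix one. Throughout, energies are given in electronic energy at ωB97M-V/def2-TZVP//B3LYP-D3(BJ)/def2-SVP in the gas phase and a barrier is counted from the reactant at its lowest located minimum, unless something else is named. On that footing, the step has a barrier of 8.7 kcal/mol above the reactant at its lowest located minimum, in electronic energy at ωB97M-V/def2-TZVP//B3LYP-D3(BJ)/def2-SVP in the gas phase.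

Next, the starting point. This step begins from one molecule, so there is one reactant to count from. The path also has a starting point of its own, and from it the step shows a barrier of 8.7 kcal/mol above the minimum at the reactant end of the path, in electronic energy at ωB97M-V/def2-TZVP//B3LYP-D3(BJ)/def2-SVP in the gas phase.

Then comes the level of theory, with the geometries held as they are. Side by side, on the geometries optimised at B3LYP-D3(BJ)/def2-SVP, the saddle point's and those of the minima on both sides, the barrier in electronic energy above the reactant at its lowest located minimum in the gas phase comes to 10.7 kcal/mol at B3LYP-D3(BJ)/def2-SVP, 9.2 kcal/mol at PBE0-D3(BJ)/def2-TZVP, 10.0 kcal/mol at ωB97X-D/6-311+G(d,p) and 8.7 kcal/mol at ωB97M-V/def2-TZVP.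

Each of these can also be read against the level that produced the geometries. Set against B3LYP-D3(BJ)/def2-SVP, PBE0-D3(BJ)/def2-TZVP//B3LYP-D3(BJ)/def2-SVP lowers the barrier, counted from the reactant at its lowest located minimum, by 1.5 kcal/mol; both barriers are in electronic energy in the gas phase. Beside that, set against B3LYP-D3(BJ)/def2-SVP, ωB97X-D/6-311+G(d,p)//B3LYP-D3(BJ)/def2-SVP moves the barrier, counted from the reactant at its lowest located minimum, by 0.7 kcal/mol: the two values count as about the same; both barriers are in electronic energy in the gas phase.

Where does the step lead? It leads to the neutral ring on the right of the drawing. The step has a reaction energy that comes to -53.7 kcal/mol between the minima at the two ends of the path, in electronic energy at ωB97M-V/def2-TZVP//B3LYP-D3(BJ)/def2-SVP in the gas phase. It also has a reaction energy that comes to -46.6 kcal/mol between the minima at the two ends of the path, in electronic energy at B3LYP-D3(BJ)/def2-SVP in the gas phase.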